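`C/[N:5]=[N+:4](\C)[N-:2]c1ccc(Br)cc1.FC(F)(F)[C:9]#[CH:3]>>C[N:5]1[N:4](C)[N:2](c2ccc(Br)cc2)[CH:3]=[C:9]1C(F)(F)F`

`C/[N:5]=[N+:4](\C)[N-:2]c1ccccc1.FC(F)(F)[C:9]#[CH:3]>>C[N:5]1[N:4](C)[N:2](c2ccccc2)[CH:3]=[C:9]1C(F)(F)F`

The pair shown is made of two reactions of a single class: from left to right as drawn, a 1,3-dipolar cycloaddition of an azimine to an alkyne each time.

The 4-bromophenyl member and the phenyl member share the same alkyne, in which a triple bond joins C9, bearing the trifluoromethyl group, to C3, bearing a hydrogen. They also share the same azimine chain of N5, N4 and N2. In this chain, N5 carries a methyl group and is double-bonded to N4, N4 carries a methyl group and a formal positive charge, and N2 carries a formal negative charge and an aryl group. Each left-hand side holds these two separate molecules. Each right-hand side holds one molecule, a five-membered ring running N5, N4, N2, C3, C9, with formal charges absent. Two bonds form in each reaction: N5-C9 and N2-C3. N5-N4 drops to a single bond, and C9-C3 drops from a triple to a double bond. The one group that is changed is the aryl group on N2: a 4-bromophenyl group in the 4-bromophenyl member and a phenyl group in the phenyl member. On both sides of each reaction, this group stands directly on N2, an atom that gains the new bond N2-C3. The bromine atom of the 4-bromophenyl member sits further off, at the ring position opposite the carbon bonded to N2.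

For both members the reaction energy is taken between the separate, relaxed molecules of the two sides, right-hand side less left-hand side; lower means further towards the negative; at 1.0 kcal/mol or less apart, two reaction energies are too close to call; neither the kind of energy nor the medium changes: each number is an electronic reaction energy in the gas phase; reactants and products keep the structures optimised at B3LYP-D3(BJ)/def2-SVP, at whichever level their energy is computed. At M06-2X/def2-TZVP the 4-bromophenyl member shows a reaction energy of -60.3 kcal/mol, the phenyl member one of -61.4 kcal/mol; the difference comes to 1.1 kcal/mol, and the lower value belongs to the phenyl member. At ωB97M-V/def2-TZVP the reaction energy of the 4-bromophenyl member is -63.1 kcal/mol and that of the phenyl member -64.0 kcal/mol: too close to call, the difference being 0.9 kcal/mol. On paper, the phenyl member's reaction forwards and the 4-bromophenyl member's backwards add up to an exchange, whose energy is the phenyl member's reaction energy less the 4-bromophenyl member's. On going from M06-2X/def2-TZVP to ωB97M-V/def2-TZVP the reaction energy of the 4-bromophenyl member shifts by -2.8 kcal/mol, the one of the phenyl member by -2.6 kcal/mol: the difference goes from -1.1 kcal/mol to -0.9 kcal/mol, a change of 0.2 kcal/mol. For this class the count runs over 570 pairs, which draw on 377 reactions: by size, reaction energies shift by 2.8 kcal/mol in the median and differences change by 0.3 kcal/mol; eight in ten differences change by no more than 0.7 kcal/mol; of 473 pairs with a lower member at M06-2X/def2-TZVP, that member is still the lower at ωB97M-V/def2-TZVP in 444, the other one in none, and the call is too close in 29; that count includes this pair. For a pair of the class that was not counted, the difference at ωB97M-V/def2-TZVP can be put equal to the one at M06-2X/def2-TZVP, a rule that is off by 0.7 kcal/mol or less eight times out of ten; the ranking is kept in 444 of 473 ranked pairs; one reaction energy alone shifts by 2.8 kcal/mol in the median, at least double the 0.3 kcal/mol of a difference; the 0.7 kcal/mol reflects how the differences scatter, not how accurate either level is. In this pair the difference changes by 0.2 kcal/mol, within the rule's 0.7 kcal/mol; the ranking that can be given at M06-2X/def2-TZVP, with the phenyl member lower, is too close to call at ωB97M-V/def2-TZVP.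

How often such an estimate holds was counted on some computed cases of the class; for further cases it may hold less often.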